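`c1csc([C:3]#[N+:4][O-:7])c1.C[C:2]#[C:1]C=O`

The ring to watch is the one that the reacting atoms form at the saddle point: five atoms, C3, N4, O7, C1 and C2, in the step `c1csc([C:3]#[N+:4][O-:7])c1.C[C:2]#[C:1]C=O>>C[c:2]1[c:3](-c2cccs2)[n:4][o:7][c:1]1C=O`. The step drawn here, read from left to right, is a 1,3-dipolar cycloaddition of a nitrile oxide to an alkyne.

What can be read off the drawing alone? On the left, C3 carries the thiophene ring and is joined to N4, which bears a formal positive charge. N4 is joined to O7, which bears a formal negative charge. In the other molecule, C1 and C2 are the two ends of a carbon-carbon triple bond; C2 carries a methyl group and C1 a formyl group. Two bonds form, C3-C2 and O7-C1, and on the right these five atoms stand in one ring, with the methyl group still on C2, the formyl group still on C1 and the thiophene ring still on C3.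

The drawing gives no energy, though, and nothing here can be taken on trust. Where do the structures come from? The saddle point and the minima on both sides were optimised at B3LYP-D3(BJ)/def2-SVP, and every other level in this account is a single point on those geometries. Three questions are open. How far does the barrier differ from level to level? How high is it at each? And what is the reaction energy at each? Energies are given in electronic energy at B3LYP-D3(BJ)/def2-SVP in the gas phase and a barrier is counted from the separated molecules, unless something else is named.

The differences need checking before any single value is believed, so take the levels one functional after another. To begin with, from B3LYP-D3(BJ)/def2-SVP to B3LYP/6-31G(d)//B3LYP-D3(BJ)/def2-SVP the barrier, counted from the separated molecules, rises by 5.6 kcal/mol; both barriers are in electronic energy in the gas phase. The next functional comes with two basis sets, and each of them needs its own answer. Taking them in turn, from B3LYP-D3(BJ)/def2-SVP to M06-2X/6-311+G(d,p)//B3LYP-D3(BJ)/def2-SVP the barrier, counted from the separated molecules, rises by 5.4 kcal/mol; both barriers are in electronic energy in the gas phase. With the other basis set, from B3LYP-D3(BJ)/def2-SVP to M06-2X/def2-TZVP//B3LYP-D3(BJ)/def2-SVP the barrier, counted from the separated molecules, rises by 7.7 kcal/mol; both barriers are in electronic energy in the gas phase. That leaves one functional: from B3LYP-D3(BJ)/def2-SVP to ωB97M-V/def2-TZVP//B3LYP-D3(BJ)/def2-SVP the barrier, counted from the separated molecules, rises by 4.1 kcal/mol; both barriers are in electronic energy in the gas phase.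

What, then, are the barriers themselves? The starting value is a barrier of 9.9 kcal/mol above the separated molecules, in electronic energy at B3LYP-D3(BJ)/def2-SVP in the gas phase. In the same order, the calculation next has a barrier of 15.5 kcal/mol above the separated molecules, in electronic energy at B3LYP/6-31G(d)//B3LYP-D3(BJ)/def2-SVP in the gas phase. Then comes a barrier of 15.3 kcal/mol above the separated molecules, in electronic energy at M06-2X/6-311+G(d,p)//B3LYP-D3(BJ)/def2-SVP in the gas phase. The other basis set brings a barrier of 17.6 kcal/mol above the separated molecules, in electronic energy at M06-2X/def2-TZVP//B3LYP-D3(BJ)/def2-SVP in the gas phase. The list closes with a barrier of 14.0 kcal/mol above the separated molecules, in electronic energy at ωB97M-V/def2-TZVP//B3LYP-D3(BJ)/def2-SVP in the gas phase.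

The far end of the path needs the same scrutiny: what separates the two sides of the step? The answer starts from a reaction energy of -81.1 kcal/mol between the separate, relaxed molecules of the two sides, in electronic energy at B3LYP-D3(BJ)/def2-SVP in the gas phase. Next stands a reaction energy of -76.3 kcal/mol between the separate, relaxed molecules of the two sides, in electronic energy at B3LYP/6-31G(d)//B3LYP-D3(BJ)/def2-SVP in the gas phase. The following entry is a reaction energy of -80.6 kcal/mol between the separate, relaxed molecules of the two sides, in electronic energy at M06-2X/6-311+G(d,p)//B3LYP-D3(BJ)/def2-SVP in the gas phase. With the other basis set, the calculation has a reaction energy of -79.1 kcal/mol between the separate, relaxed molecules of the two sides, in electronic energy at M06-2X/def2-TZVP//B3LYP-D3(BJ)/def2-SVP in the gas phase. The remaining value is a reaction energy of -84.1 kcal/mol between the separate, relaxed molecules of the two sides, in electronic energy at ωB97M-V/def2-TZVP//B3LYP-D3(BJ)/def2-SVP in the gas phase.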